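I look at the drawing: `c1(F)cc(C#N)c([c:6]c1N(C[CH:9]=[CH2:5])C(C1CC2(CCN(CC2)C(=O)OC(C)(C)C)ON=1)=O)F>>C(OC(C)(C)C)(=O)N1CCC2(CC1)ON=C(C(=O)N1C[CH:9][CH2:5][c:6]3c1c(F)cc(c3F)C#N)C2`. In the reactant, C6 is a ring carbon with the unpaired electron. One neighbour of C6 bears a fluorine, and the cyano group sits on the carbon beyond it. The other neighbour of C6 bears the amide nitrogen. That nitrogen also holds the allyl group. C5 is the terminal methylene of the allyl group. C9 is the inner alkene carbon, joined to the methylene on nitrogen. The spiro ring system beyond the amide carbonyl is drawn the same on both sides, and I leave it aside.

The change drawn is an attack of an aryl radical on an allyl group that makes a six-membered ring.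

Now the bonds. C5-C6 forms. No bond breaks. C5-C9 becomes single. In the product, C5 is a methylene between C6 and C9, and C9 carries the unpaired electron.

That leaves open questions. How far apart are C5 and C6 in the transition structure? Has the alkene bond changed there? The saddle point shows C5-C6 of length 2.40 Å at the saddle and C5-C9 at 1.34 Å in the transition state. Beside that I set C5-C9 at 1.33 Å at the start of the path. Then I read C5-C6 at 1.50 Å at the product end and C5-C9 at 1.49 Å at the product end.

Now the energies. Here, counting starts at the minimum on the reactant side, in gas-phase electronic energy. The origin of the energies and coordinates is a neural network potential, OrbMol v2.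

How high is the climb? The calculation returns a barrier of 1.1 kcal/mol. And where does the step land? I find a reaction energy of -43.1 kcal/mol, between the two end minima. A single starting conformer underlies the barrier. The potential stands in for ωB97M-V with def2-TZVPD.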